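`COC(=O)[C@H]1[C@H](C(F)(F)F)[C@H:3]2[N:8]=[N:2][C@@H:7]1[CH:5]=[N:6]2`

The two bonds on our board are C7-N2 and N8-C3, in this reaction: `COC(=O)[C@H]1[C@H](C(F)(F)F)[C@H:3]2[N:8]=[N:2][C@@H:7]1[CH:5]=[N:6]2>>COC(=O)[C@H]1[C@H](C(F)(F)F)[CH:3]=[N:6][CH:5]=[CH:7]1.[N:2]#[N:8]`. Both of them break. Let us read the left side slowly. C3 and C7 are the two bridgehead carbons of a bicycle, and three bridges join them: N8 and N2 in one, N6 and C5 in another, and in the third the two carbons that bear the trifluoromethyl group and the ester group. Any two bridges make a ring of six atoms. The trifluoromethyl group stands on the carbon next to C3, and the ester group stands on the carbon next to C7. Neither group is touched in the drawn change.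

Now the right side. N2 and N8 leave as dinitrogen, and N2-N8 rises to a triple bond. What stays behind is a ring of six atoms. In that ring C3-N6 rises to a double bond and C7-C5 rises to a double bond, while N6-C5 drops to a single bond. One molecule gives two, with a saddle point between them. How high is that saddle point? From which zero do we count it? How far does the number move when we change the method on the same structures, and how far when we surround them with a continuum?

The step drawn here, read from left to right, is a retro-Diels-Alder loss of dinitrogen from the bicyclic adduct of an azine and an alkene.

We settle the terms now: what follows is electronic energy at ωB97M-V/def2-TZVP on geometries from B3LYP-D3(BJ)/def2-SVP in the gas phase wherever nothing else is named, with each barrier counted from the reactant at its lowest located minimum. Our bicycle faces a barrier in electronic energy above the reactant at its lowest located minimum at ωB97M-V/def2-TZVP//B3LYP-D3(BJ)/def2-SVP in the gas phase that comes to 10.1 kcal/mol.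

From where do we count? The left side holds one molecule, and the count starts on that molecule. The path also ends in a minimum on the reactant side, and that minimum is a starting point of its own. The second count gives a barrier in electronic energy above the minimum at the reactant end of the path at ωB97M-V/def2-TZVP//B3LYP-D3(BJ)/def2-SVP in the gas phase that comes to 10.1 kcal/mol.

Next comes the method, with the structures held fixed. One set of structures, the saddle point and the minima on both sides as optimised at B3LYP-D3(BJ)/def2-SVP, gives a barrier in electronic energy above the reactant at its lowest located minimum in the gas phase of 7.0 kcal/mol at B3LYP-D3(BJ)/def2-SVP, 8.7 kcal/mol at M06-2X/def2-TZVP, 9.5 kcal/mol at PBE0-D3(BJ)/def2-TZVP and 10.1 kcal/mol at ωB97M-V/def2-TZVP. Two of the gaps in that row go up on the board. With B3LYP-D3(BJ)/def2-SVP as the reference, M06-2X/def2-TZVP//B3LYP-D3(BJ)/def2-SVP gives a barrier, counted from the reactant at its lowest located minimum, that is 1.7 kcal/mol higher, in electronic energy in the gas phase. The other one goes beside it: with B3LYP-D3(BJ)/def2-SVP as the reference, PBE0-D3(BJ)/def2-TZVP//B3LYP-D3(BJ)/def2-SVP gives a barrier, counted from the reactant at its lowest located minimum, that is 2.5 kcal/mol higher, in electronic energy in the gas phase.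

Last, we surround the molecule with a continuum, and we write down three settings. Going from the gas phase to a conductor-like polarizable continuum model of acetonitrile at B3LYP-D3(BJ)/def2-SVP, in electronic energy, raises the barrier, counted from the reactant at its lowest located minimum, by 1.9 kcal/mol. Beside that entry we note that going from the gas phase to the SMD (solvation model based on density) continuum model of acetonitrile at B3LYP-D3(BJ)/def2-SVP, in electronic energy, raises the barrier, counted from the reactant at its lowest located minimum, by 2.4 kcal/mol. The third entry says that going from the gas phase to the SMD (solvation model based on density) continuum model of toluene at B3LYP-D3(BJ)/def2-SVP, in electronic energy, raises the barrier, counted from the reactant at its lowest located minimum, by 1.2 kcal/mol.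

Where does the step lead? The step shows a -34.3 kcal/mol reaction energy in electronic energy between the minima at the two ends of the path at B3LYP-D3(BJ)/def2-SVP in the gas phase. It ends on a -36.3 kcal/mol reaction energy in electronic energy between the minima at the two ends of the path at ωB97M-V/def2-TZVP//B3LYP-D3(BJ)/def2-SVP in the gas phase.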